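How far off was a forecast made from the structures alone for this step, item by item?

Begin with what the forecaster could see, and what not. It had the structures, the bonds that change, the level, the medium and the questions to answer. It had no number of the calculation: no energy, no length and no bond order. So let us look at what it looked at. The step as drawn is `C=C/[CH:8]=[N+:2](\C)[CH2-:1].CS[C:4]#[CH:5]>>C=C[C@@H:8]1[N:2](C)[CH2:1][CH:5]=[C:4]1SC`. The step drawn here, read from left to right, is a 1,3-dipolar cycloaddition of an azomethine ylide to an alkyne. Partner A is `C=C/[CH:8]=[N+:2](/[CH2-:1])C`, which bears C1, N2 and C8, and partner B is `[CH:5]#[C:4]SC`, which bears C4 and C5.

Read the drawing atom by atom. N2 stands in the middle of partner A, with a methyl group of its own. On one side of N2 lies C1, a methylene end with no substituent; on the other lies C8, which carries the vinyl group. Partner B is a terminal alkyne: C5 carries the hydrogen, and C4 carries the methylthio group. Two bonds form, C8-C4 and C1-C5, and none breaks as drawn. The product holds a five-membered ring of C8, N2, C1, C5 and C4. C4 and C5 are joined by a double bond in that ring, with the methylthio group on C4 and the vinyl group on C8.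

Now to the reasoning that could be done from these pictures alone. The forecaster reasoned that C1 would be the most nucleophilic carbon of the ylide. It expected C8 to be less eager, with the vinyl group spreading its share of the negative charge. The forecaster argued that the methylthio group would feed lone-pair density into the triple bond and make C5 the electron-rich end. It concluded that C1 should therefore reach toward C5 ahead of the other pair, though that reasoning is mistaken: polarity pairs a nucleophilic carbon with an electron-poor end, not an electron-rich one. The forecaster expected C8-C4 to stay the longer of the two forming bonds because both of its ends bear a substituent. It guessed a figure for each of these two distances. The forecaster judged azomethine ylides to be reactive dipoles. It expected a transition state on the early side, with both forming bonds still long. It guessed a figure as well for the free-energy barrier above the complex of the two partners.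

What does the calculation say? Take the saddle point first. It has a single imaginary frequency of 242i cm-1, and the path runs in one stage. The optimised structure places C8-C4 at 2.75 Å at the transition state. The forecast of 2.60 Å for C8-C4 came out 0.15 Å too short, which counts as a hit. The other forming bond is next, and the computed geometry has C1-C5 at 2.40 Å. The forecast of 2.20 Å for C1-C5 came out 0.20 Å too short. For scale, the path closes with C8-C4 at 1.52 Å at the product end of the path and C1-C5 at 1.51 Å.

A second measure helps here, beside the distances. The bond orders are of Wiberg's kind, in the IAO basis and the charges are IAO charges, at B3LYP-D3(BJ)/def2-SVP. The saddle point carries a bond order of 0.12 for C8-C4 at the transition state and a bond order of 0.22 for C1-C5. The bonds that the two partners bring along stand at a bond order of 1.31 for C8-N2, a bond order of 1.33 for N2-C1 and a bond order of 2.56 for C4-C5. Set against the whole path, C8-C4 stands at 10% of its change in bond order, and C1-C5 stands at 18% of its change in bond order. On average the two forming bonds stand at 14% of their change in bond order. The blind forecast that the transition state would be early holds: the saddle point is early.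

Turn to the motion across the saddle point. C8-C4 makes up 17% of the stretching of the two forming bonds in the imaginary mode, and C1-C5 makes up 83% of the stretching of the two forming bonds in the imaginary mode. Along the path C8-C4 lags behind C1-C5.

That leaves the energies, and one convention covers them. Unless something else is named, an energy here is a free energy (harmonic, 1 M) at ωB97M-V/def2-TZVP on geometries from B3LYP-D3(BJ)/def2-SVP in the gas phase, and a barrier is counted from the complex of the two partners. The frontier orbitals of the two partners offer two pairings. The gap from the HOMO of partner B to the LUMO of partner A at B3LYP-D3(BJ)/def2-SVP, 5.3 eV, is larger than the gap from the HOMO of partner A to the LUMO of partner B at B3LYP-D3(BJ)/def2-SVP, 4.0 eV. Reaching the saddle-point shape has a price for each partner. The electronic distortion energy of partner A at B3LYP-D3(BJ)/def2-SVP in the gas phase, 3.0 kcal/mol, is smaller than that of partner B, 4.2 kcal/mol. The two then meet with an electronic interaction energy of -12.3 kcal/mol between the two distorted partners at the transition state at B3LYP-D3(BJ)/def2-SVP in the gas phase. For the whole step, the calculation arrives at a reaction energy in free energy (harmonic, 1 M) between the minima at the two ends of the path at ωB97M-V/def2-TZVP//B3LYP-D3(BJ)/def2-SVP in the gas phase that comes to -71.4 kcal/mol.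

Only the height of the climb remains. On the geometries optimised at B3LYP-D3(BJ)/def2-SVP, the saddle point's and those of the minima on both sides, the barrier in free energy (harmonic, 1 M) above the complex of the two partners in the gas phase comes to 3.7 kcal/mol at B3LYP-D3(BJ)/def2-SVP, 3.8 kcal/mol at M06-2X/6-31G(d), 3.1 kcal/mol at PBE0-D3(BJ)/def2-TZVP, 4.5 kcal/mol at ωB97X-D/def2-SVP and 4.6 kcal/mol at ωB97M-V/def2-TZVP. The blind forecast of 14.0 kcal/mol for the barrier in free energy (harmonic, 1 M) above the complex of the two partners at ωB97M-V/def2-TZVP//B3LYP-D3(BJ)/def2-SVP in the gas phase came out 9.4 kcal/mol too high.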